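`Fc1ccccc1[C:7]#[N+:9][S-:6].CO[C:2]#[C:8]C>>CO[c:2]1[c:7](-c2ccccc2F)[n:9][s:6][c:8]1C`

`Fc1ccccc1[C:7]#[N+:9][S-:6].C[C:8]#[C:2]CO>>C[c:8]1[s:6][n:9][c:7](-c2ccccc2F)[c:2]1CO`

The two reactions shown share their class: either one, taken from left to right as drawn, is a 1,3-dipolar cycloaddition of a nitrile sulfide to an alkyne.

The two structures differ in one group: the methoxy member has a methoxy group on C2 of the alkyne, the hydroxymethyl member a hydroxymethyl group there. The left-hand side of each reaction holds two molecules. One is the nitrile sulfide, common to both members, in which C7 carries a fluorophenyl ring and is triple-bonded to N9, and N9 is bonded to S6, with a positive formal charge on N9 and a negative one on S6. The other is the alkyne, with C2 triple-bonded to C8 and a methyl group on C8. The right-hand side of each reaction is one molecule, built around a five-membered ring of one sulfur, one nitrogen and three carbon atoms. Two bonds are new on that side: C7-C2 and S6-C8. They close the ring, which runs S6, N9, C7, C2, C8 and back to S6. As drawn, no pair of bonded atoms comes apart. The triple bonds C7-N9 and C2-C8 are gone as triple bonds: each stands as a ring bond on the right-hand side, and the formal charges on N9 and S6 are absent there. The changed group sits on C2 on both sides, an atom whose bonds change and one end of the new bond C7-C2. In the methoxy member it is joined to C2 through its oxygen, in the hydroxymethyl member through its methylene carbon, which bears the oxygen. On the right-hand side the group stands on the ring atom between C7 and C8.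

Only the medium changes; the reaction energies stay electronic and at B3LYP-D3(BJ)/def2-SVP; one definition serves both members: right-hand side less left-hand side, taken between the separate, relaxed molecules of the two sides; which member has the lower, that is the more negative, reaction energy is said only for differences above 1.0 kcal/mol; in the solvent model no structure is relaxed again: reactants and products stand as optimised in the gas phase.

Taken in the gas phase, the reaction energy is -81.9 kcal/mol in the methoxy member's case and -80.4 kcal/mol in the hydroxymethyl member's: the methoxy member is lower in reaction energy by 1.5 kcal/mol.

In a conductor-like polarizable continuum model of acetonitrile the methoxy member shows a reaction energy of -78.9 kcal/mol, the hydroxymethyl member one of -76.3 kcal/mol, so that the methoxy member lies 2.6 kcal/mol lower.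

The difference, the hydroxymethyl member's reaction energy less the methoxy member's, is what a formal exchange would cost or give: the hydroxymethyl member's reaction forwards together with the methoxy member's backwards.

The methoxy member's reaction energy shifts by +3.0 kcal/mol between the gas phase and the conductor-like model of acetonitrile; the hydroxymethyl member's shifts by +4.1 kcal/mol; the difference was +1.5 kcal/mol and becomes +2.6 kcal/mol: a change of 1.1 kcal/mol.

In this class, where 363 pairs of 281 reactions are counted, by size, reaction energies shift by 3.5 kcal/mol in the median and differences change by 0.4 kcal/mol; eight in ten differences change by no more than 1.0 kcal/mol; a lower member is named in the gas phase in 186 pairs; in the conductor-like model of acetonitrile that member stays lower in 168, gives way in 6, and the call is too close in 12; this pair was itself counted.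

In the case of one more pair from this class, take the difference as it stands in the gas phase and use that value in the conductor-like model of acetonitrile: eight pairs out of ten stay within 1.0 kcal/mol; in 168 of the 186 ranked pairs the lower member stays the same; the 0.4 kcal/mol of a difference compares with 3.5 kcal/mol for a reaction energy on its own: at least double; agreement between the two settings is counted; the accuracy of the continuum model is a separate matter.

This pair's own difference changes by 1.1 kcal/mol between the two settings, outside the rule's 1.0 kcal/mol; and the methoxy member keeps the lower reaction energy from the gas phase to the conductor-like model of acetonitrile.

How often such an estimate holds was counted on some computed cases of the class; for further cases it may hold less often.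

On the same geometries the more reliable ωB97M-V/def2-TZVP gives gas-phase reaction energies of -90.2 kcal/mol for the methoxy member and -87.2 kcal/mol for the hydroxymethyl member.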